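What did the forecaster have? The structures, the bonds that change, the level, the medium and the question. It had no number from the calculation. I start from the same place, and I keep the numbers shut away until the reasoning needs them.

The step as drawn is `C[S:5]C.C[S@+:2](CC1CC1)[CH3:4]>>C[S+:5](C)[CH3:4].C[S:2]CC1CC1`. As drawn, from left to right, this step is a bimolecular transfer of an alkyl group from an onium salt to a sulfide. Partner A is `C[S:5]C`, which bears S5, and partner B is `C[S+:2]([CH3:4])CC1CC1`, which bears S2 and C4.

I read the drawing. S5 carries two methyl groups and no charge. S2 carries the formal positive charge and three carbon groups: a methyl group, the methyl group C4 and a cyclopropylmethyl group. That group holds a three-membered ring. S5-C4 forms. C4-S2 breaks. C4 moves from one sulfur to the other. A neutral sulfide goes in and a neutral sulfide comes out.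

Now I follow the forecaster. The forecaster reasoned that both ends of the exchange were sulfides and the moving group a plain methyl. It expected an exchange that was almost degenerate. The forecaster thought a ring one carbon removed from S2 would do little to the barrier. The forecaster pictured a central saddle point, with a trigonal planar C4 flanked by the two sulfur atoms. Both partial bonds should come out close in length there. The forecaster judged that the sulfide bearing the ring would be a marginally better leaving group. It expected that small asymmetry to leave C4-S2 very slightly shorter than S5-C4. The forecaster argued that the charge would be spread over both sulfur atoms at the saddle point. It concluded that the polar continuum should then favour that saddle point no more than the complex. It inferred one figure for the climb above the complex.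

Now I open the calculation. The path runs in one stage. I walk it along the two bonds. Partner B brings C4-S2 measuring 1.81 Å at the reactant end of the path. At the other end stands S5-C4 measuring 1.81 Å at the product end of the path. Between them lies the saddle point. The optimised structure there has S5-C4 measuring 2.37 Å at the transition state; the forecast of 2.38 Å for S5-C4 is 0.01 Å longer than the calculated value and counts as a hit. Its counterpart comes in as C4-S2 measuring 2.38 Å, and the forecast of 2.36 Å for C4-S2 is 0.02 Å shorter than the calculated value and counts as a hit.

Distances are settled. I turn to the bonding. By bond order is meant the Wiberg bond order in the IAO basis, by charge the IAO charge, at B3LYP-D3(BJ)/ma-def2-SVP (with p functions on hydrogen). At the saddle point I count S5-C4 with a bond order of 0.46 at the transition state, next to C4-S2 with a bond order of 0.46. S5-C4 has covered 46% of the way to its product bond order. C4-S2 has covered 54% of the way to its product bond order. On average the two forming and breaking bonds stand at 50% of their change in bond order.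

Where does the saddle point stand on the path? The blind forecast that the transition state would be central holds: the saddle point is central.

I check the frontier orbitals. Partner A has the HOMO of partner A at -6.3 eV at B3LYP-D3(BJ)/ma-def2-SVP (with p functions on hydrogen). Partner B has the LUMO of partner B at -0.3 eV at B3LYP-D3(BJ)/ma-def2-SVP (with p functions on hydrogen). The gap from the HOMO of partner A to the LUMO of partner B at B3LYP-D3(BJ)/ma-def2-SVP (with p functions on hydrogen), 5.9 eV, is smaller than the gap from the HOMO of partner B to the LUMO of partner A at B3LYP-D3(BJ)/ma-def2-SVP (with p functions on hydrogen), 8.7 eV.

Energies come now. I fix their ground. Unless something else is named, barriers are counted from the complex of the two partners and given in electronic energy, in a conductor-like polarizable continuum model of acetonitrile, at ωB97M-V/def2-TZVP//B3LYP-D3(BJ)/ma-def2-SVP (with p functions on hydrogen); the geometries were optimised in that medium too.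

What does reshaping each partner for the saddle point cost? The electronic distortion energy of partner A at B3LYP-D3(BJ)/ma-def2-SVP (with p functions on hydrogen) in a conductor-like polarizable continuum model of acetonitrile, 0.2 kcal/mol, is smaller than that of partner B, 31.2 kcal/mol. What passes between the reshaped partners? Here I note an electronic interaction energy of -12.9 kcal/mol between the two distorted partners at the transition state at B3LYP-D3(BJ)/ma-def2-SVP (with p functions on hydrogen) in a conductor-like polarizable continuum model of acetonitrile.

Comparing the two ends of the path, I arrive at a reaction energy that comes to -0.1 kcal/mol in electronic energy between the minima at the two ends of the path at ωB97M-V/def2-TZVP//B3LYP-D3(BJ)/ma-def2-SVP (with p functions on hydrogen) in a conductor-like polarizable continuum model of acetonitrile.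

One question remains: how high is the climb? In the calculation, with the saddle point and the minima on both sides kept as optimised at B3LYP-D3(BJ)/ma-def2-SVP (with p functions on hydrogen), the barrier in electronic energy above the complex of the two partners in a conductor-like polarizable continuum model of acetonitrile comes to 21.1 kcal/mol at B3LYP-D3(BJ)/ma-def2-SVP (with p functions on hydrogen), 25.9 kcal/mol at M06-2X/def2-TZVP, 23.8 kcal/mol at PBE0-D3(BJ)/def2-TZVP, 27.7 kcal/mol at ωB97X-D/def2-TZVP and 27.2 kcal/mol at ωB97M-V/def2-TZVP. The blind forecast of 22.0 kcal/mol for the barrier in electronic energy above the complex of the two partners at ωB97M-V/def2-TZVP//B3LYP-D3(BJ)/ma-def2-SVP (with p functions on hydrogen) in a conductor-like polarizable continuum model of acetonitrile lies 5.2 kcal/mol under the calculated value.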